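`COC[B@@H-:9](C)[N+:3](C)=[CH2:7]`

The bonds to be made and broken, H9-C7 and B9-H9, are read off the reaction as drawn: `COC[B@@H-:9](C)[N+:3](C)=[CH2:7]>>COC[B:9](C)[N:3](C)[CH3:7]`. As drawn, from left to right, this step is a hydride shift from boron to carbon in the Lewis adduct of a borane and an imine. The step starts from the Lewis adduct of the borane and the imine, and the B-N bond stays; the saddle point and the path are computed here for that adduct alone, in the gas phase. The reactant, `COC[B@@H-:9](C)[N+:3](C)=[CH2:7]`, is a single molecule that carries two formal charges, a negative one on B9 and a positive one on N3. At boron, H9 is the only hydrogen, and a methyl group and a methoxymethyl group stand beside it. At nitrogen, a methyl group stands beside the double bond C7-N3, whose carbon end C7 is a methylene group with two hydrogens. The product, `COC[B:9](C)[N:3](C)[CH3:7]`, is also a single molecule, and it carries no formal charge. The new bond H9-C7 gives C7 three hydrogens, which makes it a methyl group. C7-N3 drops to a single bond, and N3 then bears two methyl groups, C7 being one of them. B9 has lost H9 and has three bonds in the product, as does N3. For both reaction energies the reactant side's energy is taken off the product side's: a difference between the reactant and the product, each at its lowest located minimum; a single level serves throughout, B3LYP-D3(BJ)/def2-SVP in the gas phase, for geometries and harmonic frequencies too; the class is one in which one molecule becomes another. A correction of +1.2 kcal/mol leads from this step's reaction energy of -31.0 kcal/mol in electronic energy to -29.8 kcal/mol with zero-point energy. Every vibration keeps some energy even at absolute zero, its zero-point energy; as many molecules leave as entered, and what changes is how stiff the vibrations are. Class aside, over 14,077 computed steps in which one molecule becomes another, none larger than 26 non-hydrogen atoms, the middle one of the corrections is 0.0 kcal/mol; four in five stay between -0.9 kcal/mol and +1.8 kcal/mol; so a step of no known class is estimated by its electronic reaction energy unchanged, with 1.8 kcal/mol as the margin. In this one class 90 steps are counted: median correction +1.8 kcal/mol, four fifths of them between +1.1 kcal/mol and +2.8 kcal/mol; this step lies inside that range. The reaction energy with zero-point energy of a further step of this class is estimated by its electronic reaction energy plus 1.8 kcal/mol, the margin being 1.0 kcal/mol, as far as that range reaches from the median; such a margin covers the correction alone and says nothing of how accurate either reaction energy is. Worked on this step, the rule by the count of molecules keeps -31.0 kcal/mol; computed: -29.8 kcal/mol; 1.2 kcal/mol apart, inside the count's margin of 1.8 kcal/mol. By the class's median, -31.0 kcal/mol plus 1.8 kcal/mol, the estimate for this step is -29.2 kcal/mol: a gap of 0.6 kcal/mol to the computed -29.8 kcal/mol, inside the class's margin of 1.0 kcal/mol; on this step the class's rule is the closer of the two.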